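`C=[C:9](C)[C:2](C)(N)[CH:4](N)[OH:6]`

Let us start with what sits where on the board. C2 carries a methyl group, an amino group and the alkenyl carbon C9, and C9 in turn holds a methyl group and a terminal methylene joined by the double bond. The neighbour of C2 is C4, which carries a hydrogen, a second amino group and the hydroxyl oxygen O6. We write the reaction as drawn: `C=[C:9](C)[C:2](C)(N)[CH:4](N)[OH:6]>>C=[C:9](C)[CH:4](N)[C:2](C)(N)[OH:6]`. Comparing the two sides, we see that C4-C9 forms and C2-O6 forms, while C2-C9 breaks and C4-O6 breaks. So the alkenyl group and the hydroxyl group trade carbons, and all four bonds belong to a single step.

Here we can ask what one would expect from the structures alone. The forecaster reasoned that an exchange like this should be costly because two bonds must weaken at once. It expected the amino groups and the alkenyl group to offset only part of that cost. The forecaster expected C4-O6 to loosen first, since the amino group at C4 and the electronegativity of the oxygen should make that stretch the easiest. That should leave C4 electron-poor and pull C9 toward it. The forecaster concluded that C4-C9 would form before C2-C9 breaks. The forecaster pictured a transition state roughly midway. It expected two stages, with the oxygen moving first and the alkenyl transfer finishing after the saddle.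

Now we walk along the path from the reactant end. Energies are given in electronic energy at B3LYP-D3(BJ)/def2-SVP in the gas phase, unless something else is named, and a barrier is counted from the minimum at the reactant end of the path. By bond order is meant the Wiberg bond order in the IAO basis, by charge the IAO charge. We put a finger on C2-C9 and C4-O6, the two bonds that break. At 2% of the stretch of the path in which the bonds change the electronic energy at B3LYP-D3(BJ)/def2-SVP in the gas phase is 29.1 kcal/mol above the minimum at the reactant end of the path, with C4-C9 at 2.48 Å (bond order 0.01), C2-O6 at 2.49 Å (0.03), C2-C9 at 1.89 Å (0.79), C4-O6 at 1.42 Å (0.97). The forecast that C4-O6 would loosen first does not hold: C2-C9 starts to loosen before it.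

Where does the transition state lie? The transition state lies at 39% of the stretch of the path in which the bonds change. The blind forecast that the transition state would be central holds: the four forming and breaking bonds have made 49% of their change in bond order at the transition state, on average: by that measure (under 40% early, over 60% late) it is central; where it lies on the way, in per cent of the stretch, is another measure.

How high does the saddle stand? The calculation gives a barrier in electronic energy above the minimum at the reactant end of the path at ωB97M-V/def2-TZVP//B3LYP-D3(BJ)/def2-SVP in the gas phase that comes to 93.1 kcal/mol. Our path's own figure is a barrier in electronic energy above the minimum at the reactant end of the path at B3LYP-D3(BJ)/def2-SVP in the gas phase that comes to 90.9 kcal/mol. The blind forecast of 45.0 kcal/mol for the barrier in electronic energy above the minimum at the reactant end of the path at B3LYP-D3(BJ)/def2-SVP in the gas phase came out 45.9 kcal/mol too low.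

Do the two bonds at O6 change together or one after the other? Along the path C2-O6 lags behind C4-O6. C4-O6 is half changed at 33% of the stretch of the path in which the bonds change, and C2-O6 is half changed at 74% of that stretch. As for the shape of the path, the blind forecast that the path would run in two stages does not hold: along the path the bonds change in one stage. The forecast that C4-C9 would change before C2-C9 along the path has the numbers leaning against it: early on the path they put C2-C9 ahead, though not by enough on every measure for a firm call.

Our eye now goes to C2-O6 and C4-C9, the two bonds that form. At 99% of the stretch of the path in which the bonds change the electronic energy at B3LYP-D3(BJ)/def2-SVP in the gas phase is 19.7 kcal/mol above the minimum at the reactant end of the path, with C4-C9 at 1.52 Å (bond order 0.98), C2-O6 at 1.72 Å (0.72), C2-C9 at 2.57 Å (0.00), C4-O6 at 2.34 Å (0.01). At 99% of that stretch the path is not yet at its end: the energy there lies 17.8 kcal/mol above the minimum at the product end of the path. The step as a whole has a reaction energy in electronic energy between the minima at the two ends of the path at B3LYP-D3(BJ)/def2-SVP in the gas phase that comes to 1.9 kcal/mol.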